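What could the forecaster see, and what not? It saw two drawn reactants, `C[C:2](=O)[OH:8]` and `C=[CH:5][O:7]O`, and two drawn products, `C[C:2](=O)[O:7]O` and `C=[CH:5][OH:8]`. It was told which bonds change. It had no geometry of the saddle point, no energy and no bond order.

The drawings themselves say this much. In the reactants the hydroxyl oxygen O8 sits on the acyl carbon C2, and the peroxy oxygen O7 sits on the vinylic carbon C5. In the products the two oxygens have changed places. C2-O7 forms and O8-C5 forms. C2-O8 breaks and C5-O7 breaks. The four reacting atoms make a ring of four atoms at the transition state, two carbons and two oxygens, and no bond to hydrogen is among the four that change.

How high would such an exchange lie? The forecaster reasoned that an exchange of sigma bonds between two closed-shell molecules in so small a ring would be electronically unfavourable. It reasoned that both carbons are trigonal and that each would have to accept one oxygen while it releases another. The acyl carbon was thought to manage this reasonably, because its carbonyl group could take up electron density. Substitution at the vinylic carbon was expected to be the harder part, because C5 could draw on its pi bond only in part. From this the forecaster expected a very high barrier.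

Where would the transition state stand between the two sides? The forecaster argued that the kinds of bond on the two sides are alike, and it therefore expected a central transition state.

How long would the breaking bonds be? The forecaster expected both to be markedly stretched. It reasoned that an acylium-like C2 would tolerate the loss of the hydroxyl oxygen, so that C2-O8 should be the more stretched of the two. The vinylic bond C5-O7 was expected to be stretched somewhat less.

What has to be known before any number is read is whose number it is.

The saddle point and the energies are the RGD1 data set's: electronic energies at B3LYP-D3/TZVP in the gas phase, each side as the set optimised it, each molecule on its own. The set assigned the saddle point to this reaction with a trained classifier and reports no path followed from it at a DFT level. Bond orders (Wiberg, IAO basis) and IAO charges are ours, at B3LYP-D3(BJ)/def2-SVP on the set's geometries.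

The geometry comes before the energies. For the acyl bond that breaks, the optimised saddle point has a C2-O8 distance of 1.58 Å at the transition state. On that bond, the forecast of 1.90 Å for C2-O8 is 0.32 Å longer than the calculated value. What of the vinylic bond? There the structure shows a C5-O7 distance of 1.84 Å. The forecast of 1.80 Å for C5-O7 is 0.04 Å shorter than the calculated value and counts as a hit. Set side by side, C5-O7 at the transition state, 1.84 Å, is longer than C2-O8, 1.58 Å. The forecast that C2-O8 would be the more stretched of the two does not hold. The two forming bonds need a number as well: C2-O7 at the transition state, 1.76 Å, and O8-C5, 1.76 Å, are about the same.

A length alone says nothing on how much of a bond is there, and the bond orders answer that. For the breaking pair, the bond order of C2-O8 at the transition state, 0.66, is larger than that of C5-O7, 0.46. For the forming pair, the bond order of C2-O7 at the transition state, 0.48, and that of O8-C5, 0.52, are about the same.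

How far has each bond come, counted as its share of the change between the reactant picture and the product picture? Among the forming bonds, C2-O7 has made 44% of its change in bond order at the transition state, and O8-C5 has made 48% of its change in bond order. Among the breaking bonds, C2-O8 has made 40% of its change in bond order, and C5-O7 has made 57% of its change in bond order. Over the whole ring, the four forming and breaking bonds have made 47% of their change in bond order on average. How evenly the four shares lie is expressed by a synchronicity of 0.93 at the transition state. As to where the saddle point stands between the two sides, the blind forecast that the transition state would be central holds: the transition state is central.

The energies remain. What separates the two sides is a reaction energy that comes to -3.1 kcal/mol. For the back reaction the data set has a 68.0 kcal/mol reverse barrier above the separate products. How high is the forward climb? The calculation gives a barrier above the separate reactants that comes to 64.9 kcal/mol. Against that number, the blind forecast of 66.0 kcal/mol for the barrier lies 1.1 kcal/mol over the calculated value and counts as a hit.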